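An acetyl group sits on one reacting carbon, a methyl ester on a reacting carbon of the other molecule, and an ethyl group on the remaining alkyne carbon: `CC(=O)[C:7]#[N+:1][S-:6].CC[C:9]#[C:8]C(=O)OC>>CC[c:9]1[c:7](C(C)=O)[n:1][s:6][c:8]1C(=O)OC`. As drawn, from left to right, this step is a 1,3-dipolar cycloaddition of a nitrile sulfide to an alkyne.

Setting the acetyl group aside, the nitrile sulfide is a chain of three atoms: C7, N1 and S6. C7 carries the acetyl group through a carbon-carbon single bond, and so the ketone carbonyl stands directly next to this reacting carbon. C7 is joined to N1 by a triple bond. N1 carries a formal plus charge and is joined by a single bond to S6, which ends the chain and carries a formal minus charge. The two ends of the chain, C7 and S6, are the atoms that receive new partners, and N1 in the middle forms no new bond.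

The alkyne has two carbons, C9 and C8, joined by a triple bond. C9 bears the ethyl group, attached through its methylene end. C8 bears the methyl ester, attached through the ester's carbonyl carbon. Neither alkyne carbon carries a hydrogen, and C7 carries none.

The labels pair the ends. C7-C9 forms, joining the acetyl-bearing carbon to the ethyl-bearing carbon. S6-C8 forms, joining sulfur to the ester-bearing carbon. Two bonds form in this step and no bond breaks. C7-N1 and C9-C8, each triple as drawn on the left, stand as ring bonds on the right.

New in the product is a five-membered ring in which nitrogen and sulfur are neighbours. C7 bears the acetyl group, C9 the ethyl group and C8 the ester, and the formal charges are gone.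

In this class two molecules meet at the saddle point; level, geometries and harmonic frequencies: B3LYP-D3(BJ)/def2-SVP; ideal gases, 298.15 K, 1 atm each; barriers count from the separated molecules. Added here are the changes in zero-point energy and thermal enthalpy and the entropy term, which is minus the temperature times the change in entropy. 4.1 kcal/mol in electronic energy, 18.1 kcal/mol in free energy: a correction of +14.0 kcal/mol. By itself the entropy term is +13.7 kcal/mol: two molecules that moved freely are one unit at the saddle point, and that motion is now vibration. In the 337 reactions counted for this class the median correction is +12.0 kcal/mol, four in five from +10.6 kcal/mol to +13.8 kcal/mol; here it lies over that range. What to try on a further reaction of the class: add 12.0 kcal/mol, allow a margin of 1.8 kcal/mol; at least four cases in five stayed inside that. This reaction's own sum, 16.1 kcal/mol, misses the computed 18.1 kcal/mol by 2.0 kcal/mol: outside the margin.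

How often such an estimate holds was counted on some computed cases of the class; for further cases it may hold less often.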